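`COc1cc[c:7]([O:3]/[C:5](C)=[N:4]/C)cc1`

A methoxy group stands on the ring carbon opposite C7, and C7 carries the oxygen O3 in the step as drawn: `COc1cc[c:7]([O:3]/[C:5](C)=[N:4]/C)cc1>>COc1cc[c:7]([N:4](C)[C:5](C)=[O:3])cc1`. The step drawn here, read from left to right, is a Chapman rearrangement.

The starting molecule, `C/[N:4]=[C:5](\C)[O:3][c:7]1ccc(OC)cc1`, is an aryl imidate. O3 links the ring carbon C7 to C5, and C5 carries a methyl group and a double bond to N4. N4 holds a methyl group of its own and bears no hydrogen. The two ring positions beside C7 carry hydrogen atoms and no substituent. C5 is the single carbon between O3 and N4, and the four atoms C7, O3, C5 and N4 form an open chain in the drawing of the starting molecule. The product, `COc1cc[c:7]([N:4](C)[C:5](C)=[O:3])cc1`, is a tertiary amide, an acetamide whose nitrogen N4 carries the ring, a methyl group and the carbonyl carbon C5. At C7, the bond C7-N4 forms and the bond C7-O3 breaks. At C5, O3-C5 rises to a double bond and C5-N4 drops to a single bond. Neither molecule carries a formal charge.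

A solvent model enters by single points alone, on the geometries optimised in the gas phase; each barrier stands above the reactant at its lowest located minimum; the barriers told here are electronic energies, all at B3LYP-D3(BJ)/def2-SVP. For this step the calculation gives a barrier of 43.3 kcal/mol in the gas phase and of 41.6 kcal/mol in a conductor-like polarizable continuum model of acetonitrile: a change of -1.7 kcal/mol. Among the steps counted for the class, 151 in all, the median of the shifts is -2.1 kcal/mol, and -3.5 kcal/mol to -1.1 kcal/mol is the span of eight in ten; this step, itself counted, lies within that span. If a further step of this class is in question, take 2.1 kcal/mol off its barrier in the gas phase to estimate the one in the conductor-like model of acetonitrile, plus or minus 1.4 kcal/mol (so far does the span reach from its median); such a margin leaves the continuum model's own error aside; at 1.4 kcal/mol the margin is over half of the median's 2.1 kcal/mol: the rule says which way the barrier shifts rather than how far. Carried out on this step, the rule gives 43.3 kcal/mol less 2.1 kcal/mol, that is 41.2 kcal/mol, beside 41.6 kcal/mol computed in the conductor-like model of acetonitrile; the gap, 0.4 kcal/mol, lies inside the margin; the barrier in the gas phase, left as it is, lies 1.7 kcal/mol from the value computed in the conductor-like model of acetonitrile.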